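`NC(=O)[CH:3]=[CH2:5].N#Cc1cccc([C:2](=[O:7])[O:1][OH:8])c1>>NC(=O)[C@H:3]1[CH2:5][O:8]1.N#Cc1cccc([C:2]([OH:7])=[O:1])c1`

`FC(F)(F)C(F)(F)[CH:3]=[CH2:5].N#Cc1cccc([C:2](=[O:7])[O:1][OH:8])c1>>FC(F)(F)C(F)(F)[C@H:3]1[CH2:5][O:8]1.N#Cc1cccc([C:2]([OH:7])=[O:1])c1`

Each of the two reactions drawn here, read from left to right, is an epoxidation of an alkene by a peracid (the Prilezhaev reaction).

The single change between the two structures is the group on C3: a carbamoyl group in the carbamoyl member, a pentafluoroethyl group in the pentafluoroethyl member. The carbamoyl group is an amide carbon bearing a carbonyl oxygen and an amino group. The pentafluoroethyl group is a chain of two carbons carrying five fluorine atoms, attached through its difluoromethylene carbon. In both members the alkene is terminal, with a methylene end C5 double-bonded to C3, and C3 also holds one hydrogen. The oxidant in both is one peracid: a benzene ring with a cyano group and, meta to it, the peroxy acid group, in which C2 carries the carbonyl oxygen O7 and the chain O1, O8, H8. Three bonds form, C5-O8, C3-O8 and H8-O7, and two break, O8-H8 and O8-O1. C5-C3 drops to a single bond, O1-C2 rises to a double bond and C2-O7 drops to a single bond. The varied group stands directly on C3, an atom that gains a bond. Each alkene becomes an epoxide, a ring of three atoms. That ring is built from C3, C5 and O8. The second product, common to both members, is the cyano-substituted benzoic acid, with the former H8 on O7 and O1 as its carbonyl oxygen.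

At 1.0 kcal/mol or less a gap counts as too close to call; all barriers here are electronic energies in the gas phase; for either member a barrier is the height above the separated molecules; no structure is optimised anew for either level: the geometries are those of B3LYP-D3(BJ)/def2-SVP.

For the carbamoyl member the barrier at B3LYP-D3(BJ)/def2-SVP is 12.1 kcal/mol, for the pentafluoroethyl member it is 15.7 kcal/mol; the carbamoyl member's is the lower by 3.6 kcal/mol.

At B3LYP-D3(BJ)/def2-TZVP the barrier is 13.8 kcal/mol for the carbamoyl member and 19.3 kcal/mol for the pentafluoroethyl member, a gap of 5.5 kcal/mol with the carbamoyl member as the lower.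

Going from B3LYP-D3(BJ)/def2-SVP to B3LYP-D3(BJ)/def2-TZVP, the barrier of the carbamoyl member moves by +1.7 kcal/mol, that of the pentafluoroethyl member by +3.6 kcal/mol: the gap (the pentafluoroethyl member's barrier less the carbamoyl member's) goes from +3.6 kcal/mol to +5.5 kcal/mol and so moves by 1.9 kcal/mol.

With 551 pairs of 404 reactions of this class counted, a single barrier moves by a median of 1.8 kcal/mol, the gap of a pair by a median of 0.5 kcal/mol, signs left aside; eight of ten gaps keep within 1.0 kcal/mol; counted over the 390 pairs whose gap is called at B3LYP-D3(BJ)/def2-SVP: the same order at B3LYP-D3(BJ)/def2-TZVP in 355, the other order in none, too close to call in 35; this pair is among those counted.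

Turning to a further pair of the class, what the gap is at B3LYP-D3(BJ)/def2-SVP serves as the estimate at B3LYP-D3(BJ)/def2-TZVP, and 1.0 kcal/mol is what eight of ten keep within; the barriers themselves move at least twice as far: 1.8 kcal/mol in the median against 0.5 kcal/mol; none of these numbers says how accurate either level is.

Worked on this pair: a move of 1.9 kcal/mol, beyond the 1.0 kcal/mol that eight of ten keep; the pair's order holds: the carbamoyl member has the lower barrier at B3LYP-D3(BJ)/def2-SVP and at B3LYP-D3(BJ)/def2-TZVP.

How often such an estimate holds was counted on some computed cases of the class; for further cases it may hold less often.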